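What becomes of the two molecules in this step, and how do I read a reaction energy given for it?

Begin with the drawing, `C[Si](C)(C)CC[C:2]#[CH:5].C[S:9][OH:8]>>C[Si](C)(C)CC/[CH:2]=[CH:5]/[S@:9](C)=[O:8]`, and with what sits on the reacting atoms. On the left, C5 is the end carbon of a terminal alkyne and bears one hydrogen, while C2 bears a two-carbon chain that ends in a trimethylsilyl group. In the partner, a sulfenic acid, S9 bears a methyl group and is bonded to O8, and O8 bears H8. The step drawn here, read from left to right, is a syn addition of a sulfenic acid to an alkyne over five centres, giving the vinyl sulfoxide.

Two molecules stand on the left and one on the right, and that one holds every atom of both. Two bonds are new on the product side: C2-H8 forms at the inner alkyne carbon, and C5-S9 forms at the end carbon. One bond is gone: O8-H8 breaks. C2-C5, a triple bond on the left, is a double bond on the right. The sulfur-oxygen link, drawn single in the acid, is drawn double in the product. S9 is drawn there as a stereocentre. The chain on C2 and the sulfur on C5 are drawn on opposite sides of C2-C5, and H8 and S9 on the same side.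

In this class two molecules become one; the geometries, the harmonic frequencies and the energies all come from one level, B3LYP-D3(BJ)/def2-SVP in the gas phase; both reaction energies are taken between the separate, relaxed molecules of the two sides, the reactant side's energy being taken off the product side's; free energies are for ideal gases at 298.15 K, each species at 1 atm. This step has an electronic reaction energy of -27.5 kcal/mol; in free energy it stands at -11.1 kcal/mol: a correction of +16.4 kcal/mol. The entropy term alone comes to +14.2 kcal/mol: the product is one molecule where two moved and turned freely, and that motion is now vibration; the remaining +2.2 kcal/mol of the correction comes from zero-point energy and thermal enthalpy. Over all 22,021 computed steps in which two molecules become one, whatever their class, none larger than 28 non-hydrogen atoms, the median correction is +18.1 kcal/mol, four in five from +16.1 kcal/mol to +19.7 kcal/mol; a step of an unknown class can go by this: add 18.1 kcal/mol to its electronic reaction energy, give or take 2.0 kcal/mol. The margin is too narrow for some kinds of joining, though, whose correction is only about 15 kcal/mol. Set apart as this class, 289 counted steps show a median correction of +15.2 kcal/mol, with +14.0 kcal/mol to +16.5 kcal/mol for four in five; this step's own correction lies inside that range. On a further step of the class the estimate of the reaction energy in free energy is its electronic reaction energy plus 15.2 kcal/mol, give or take 1.3 kcal/mol, as far as that range reaches from the median; both margins are on the correction between the two kinds of energy, neither on the level's own error. Here the rule by the count of molecules yields -9.4 kcal/mol and the calculation -11.1 kcal/mol: a gap of 1.7 kcal/mol, inside that rule's margin of 2.0 kcal/mol. The class's rule, worked likewise: -27.5 kcal/mol plus 15.2 kcal/mol gives -12.3 kcal/mol, 1.2 kcal/mol from the computed -11.1 kcal/mol, inside the class's margin of 1.3 kcal/mol; on this step the class's rule is the closer of the two.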